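What happens in this step, and what does its transition state look like: `O=C(C(C)(C)[C@@H]1C=C[C@]2([C@H](CC(C)=C[C@H]2C1)[OH:5])COCOC)NCC(=C)C.C[C:7]([n+:1]1ccc(N(C)C)cc1)=O.[O-:2][C:3](=O)C(C)C>>C(NCC(=C)C)(=O)C(C)(C)[C@H]1C[C@@H]2C=C(C)C[C@@H]([C@]2(COCOC)C=C1)[O:5][C:7](=O)C.[C:3](=O)([OH:2])C(C)C.CN(c1cc[n:1]cc1)C`?

Begin with the groups on the reacting atoms. O5 is the hydroxyl oxygen of the substrate and carries H5. Its ring carbon stands next to a quaternary ring carbon that bears an ether side chain. C7 is the acetyl carbon, and it is bonded to N1, the ring nitrogen of the pyridinium with its formal positive charge. A dimethylamino group sits on the ring carbon opposite N1. O2 belongs to the carboxylate group of the isobutyrate and bears the formal negative charge. Two bonds form, O5-C7 and H5-O2, and two break, C7-N1 and O5-H5.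

The drawing shows an acyl transfer from an acyl pyridinium ion to an alcohol, with a carboxylate taking the proton.

From these structures the forecaster pictured a tight ion pair, with O2 close to the hydroxyl group. It reasoned that the carboxylate would have to give up part of that attraction at the transition state, which should raise the barrier. The forecaster thought the acetyl pyridinium would be very electrophilic, and that the neutral leaving group would be a good one. The dimethylamino group was thought to temper that reactivity somewhat. The neighbouring quaternary carbon should add to the barrier as well. The forecaster argued that the forming tetrahedral centre would push out the neutral pyridine, so C7-N1 should be clearly lengthened at the transition state. It reasoned that the carboxylate would be a much stronger base than the alcohol oxygen, and that H5 should be nearly shared between O5 and O2.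

Now the structures themselves. In the reactants the two breaking bonds appear as C7-N1 at 1.48 Å at the start of the path and O5-H5 at 1.00 Å at the reactant end. Turning to the nitrogen side, the computed saddle point shows C7-N1 measuring 1.54 Å at the transition state. The forecast of 1.80 Å for C7-N1 is 0.26 Å longer than the calculated value. Around the proton, the computation shows O5-H5 at 1.18 Å at the transition state and H5-O2 at 1.23 Å in the transition state. The guess of 1.20 Å for O5-H5 is 0.02 Å longer than the calculated value. The pair O5 and C7 shows O5-C7 measuring 1.87 Å at the transition state, beside O5-C7 of length 1.37 Å at the product end of the path. H5 and O2 have H5-O2 measuring 0.98 Å in the path's last minimum on the product side.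

GFN2-xTB supplied the Wiberg bond orders. The two contacts of C7 carry an O5-C7 bond order of 0.40 at the saddle and a C7-N1 bond order of 0.81. The two contacts of H5 carry an O5-H5 bond order of 0.43 and an H5-O2 bond order of 0.39. On the carboxylate stands a C3-O2 bond order of 1.36.

How high is all this? Barriers count from the minimum at the start of the path, in gas-phase electronic energy; at the start of the path the molecules form a single complex. The energies and geometries are those of the neural network potential OrbMol v2. The potential imitates ωB97M-V/def2-TZVPD. Every electronic energy holds a correction from a small network taught on similar steps at the potential's target DFT level. The step has a 5.7 kcal/mol barrier. The blind guess of 14.0 kcal/mol for the barrier lies 8.3 kcal/mol over the calculated value. And the balance of the step? It comes out as a -11.8 kcal/mol reaction energy from one end of the path to the other, the products staying together as one complex. The barrier is counted from a single arrangement and conformer of the partners, and a lower one may exist. Zero-point energy is left out of the electronic energies, and a hydrogen moves in this step. A hydrogen bond that is not drawn joins a hydrogen on nitrogen of the substrate to a carboxylate oxygen of the isobutyrate at the start. At the end of this path the pyridine has left the carbon; a shallow tetrahedral adduct on the way is not ruled out at the reference level.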